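The furan ring of `c1ccc(-[c:1]2[cH:6][cH:8]o[cH:3]2)cc1` carries a phenyl group on C1, and the furan ring of `COc1ccoc1` carries a methoxy group on the same atom. Each meets the same aldehyde, `O=CCC(F)F`. The phenyl case is drawn as `c1ccc(-[c:1]2[cH:6][cH:8]o[cH:3]2)cc1.FC(F)C[CH:4]=[O:7]>>FC(F)C[C@@H:4]1[C@H:3]2O[C@H:8]([CH:6]=[C:1]2c2ccccc2)[O:7]1`. C3 and C8 are the two ring carbons joined to the furan oxygen, and the aldehyde offers C4 and O7.

Which bonds change, and how close does the varied group stand to them? C3-C4 forms and C8-O7 forms, giving a bridged bicycle. C4-O7, C1-C3 and C6-C8 drop to single bonds, and C1-C6 rises to a double bond. C1 gains no new bond, yet it is joined directly to C3, so the varied group stands next to an atom that does.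

What should that group do to the barrier? The forecaster reasoned that the methoxy oxygen would conjugate through C1 into C3 and make C3 strongly nucleophilic. It expected this push to help C3 attack the electrophilic carbon C4. The phenyl group was thought to donate much more weakly by conjugation. The forecaster concluded that the methoxy member would have the clearly lower barrier, and it guessed the size of the gap between the two.

How high are the two barriers? Unless something else is named, barriers are counted from the separated molecules and given in electronic energy, in the gas phase, at ωB97M-V/def2-TZVP//B3LYP-D3(BJ)/def2-SVP. The blind forecast that the methoxy member would have the lower barrier holds: the barrier in electronic energy above the separated molecules at ωB97M-V/def2-TZVP//B3LYP-D3(BJ)/def2-SVP in the gas phase for the phenyl member, 20.5 kcal/mol, is higher than that for the methoxy member, 16.9 kcal/mol. The barrier in electronic energy above the separated molecules at ωB97M-V/def2-TZVP//B3LYP-D3(BJ)/def2-SVP in the gas phase of the phenyl member lies 3.6 kcal/mol above that of the methoxy member. On the size of the gap, the blind forecast of 3.0 kcal/mol for the gap by which the methoxy member would lie below the other, both barriers taken in electronic energy above the separated molecules at ωB97M-V/def2-TZVP//B3LYP-D3(BJ)/def2-SVP in the gas phase, came out 0.6 kcal/mol too small, which counts as a hit.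

Now the transition states, where by bond order is meant the Wiberg bond order in the IAO basis, at B3LYP-D3(BJ)/def2-SVP. C3 is the carbon next to the varied group, and its new bond to C4 is the one to ask about. The two members are about the same in the C3-C4 distance, the share of its change in bond order that C3-C4 has made and the share of its change in bond order that C8-O7 has made, all at the transition state. C8 stands two bonds from C1, and C8-O7 is the next bond to ask about. C8-O7 at the transition state of the methoxy member, 2.11 Å, is longer than that bond at the transition state of the phenyl member, 2.06 Å.

Which new bond is further along in each member? At the transition state of the phenyl member, C3-C4 is further along than C8-O7, and at the transition state of the methoxy member, C8-O7 is less advanced than C3-C4. And where does the saddle point stand on the path? The transition state is central in both members.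

Where does the step end? Both reactions close to the bridged bicycle, with C1-C6 as its double bond. The reaction energy in electronic energy between the separate, relaxed molecules of the two sides at ωB97M-V/def2-TZVP//B3LYP-D3(BJ)/def2-SVP in the gas phase for the phenyl member, -2.8 kcal/mol, is higher than that for the methoxy member, -6.9 kcal/mol. The level used for the geometries has its own pair of barriers, and the barrier in electronic energy above the separated molecules at B3LYP-D3(BJ)/def2-SVP in the gas phase for the methoxy member, 15.4 kcal/mol, is lower than that for the phenyl member, 18.4 kcal/mol.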